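We begin at the board with what the forecaster could see: the drawn structures and the bonds that change. What it could not see was any number of the calculation. So let us write down what it had: `C[C:3](=[O:6])[SiH2:7]c1ccccc1F>>C[C:3][O:6][SiH2:7]c1ccccc1F`. As drawn, from left to right, this step is a 1,2-shift of silicon from carbon to oxygen in an acylsilane.

Let us read the two sides slowly. On the left, C3 carries a methyl group, a double bond to O6 and a bond to Si7, and Si7 carries two hydrogens and an ortho-fluorophenyl ring. On the right, Si7 is bonded to O6, and C3 has just the methyl group and O6 as neighbours. So Si7-C3 breaks, Si7-O6 forms and C3-O6 drops to a single bond. The ring, its fluorine and the methyl group are drawn alike on both sides.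

Now we follow the forecaster's thinking. The forecaster reasoned that the product is a reactive carbene, so the step should be clearly uphill. The forecaster concluded that the transition state should be late and should resemble the product. Si7-C3 would then be much stretched at that point, and Si7-O6 would be largely formed. The forecaster judged that the barrier would come from breaking Si7-C3 while Si7-O6 is only partly formed and from the intrinsic cost of creating a carbene. The forecaster pictured Si7-C3 stretched beyond its normal value and Si7-O6 still longer than a finished bond.

We now leave the forecast and take up the calculation. How high is the climb? Before any height goes on the board, we fix the convention: the level is ωB97M-V/def2-TZVP//B3LYP-D3(BJ)/def2-SVP in the gas phase and the energies are given in electronic energy, unless something else is named; a barrier is counted from the reactant at its lowest located minimum. The calculation gives a 30.3 kcal/mol barrier in electronic energy above the reactant at its lowest located minimum at ωB97M-V/def2-TZVP//B3LYP-D3(BJ)/def2-SVP in the gas phase. The blind forecast of 32.0 kcal/mol for the barrier in electronic energy above the reactant at its lowest located minimum at ωB97M-V/def2-TZVP//B3LYP-D3(BJ)/def2-SVP in the gas phase came out 1.7 kcal/mol too high, which counts as a hit.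

Next we look at the saddle point itself. It is a true saddle, with a single imaginary frequency of 170i cm-1. Along the path the bonds change in one stage. Let us take the breaking bond now. The optimised path has Si7-C3 measuring 1.95 Å at the reactant end of the path and Si7-C3 measuring 2.08 Å at the transition state. The forecast of 2.25 Å for Si7-C3 came out 0.17 Å too long.

On the oxygen side, the computed path has Si7-O6 measuring 1.73 Å at the product end of the path and Si7-O6 measuring 1.82 Å at the transition state. The forecast of 1.85 Å for Si7-O6 came out 0.03 Å too long, which counts as a hit.

Distances are one gauge, and we want a second one on the board. By bond order is meant the Wiberg bond order in the IAO basis, by charge the IAO charge, at B3LYP-D3(BJ)/def2-SVP. We also want to see how the electrons are shared out among the three reacting atoms, each beside its own starting value. For silicon we write down Si7 with a charge of 0.70 e at the reactant end of the path and Si7 with a charge of 0.95 e at the transition state. For carbon we write down C3 with a charge of 0.15 e at the reactant end of the path and C3 with a charge of 0.06 e at the transition state. For oxygen we write down O6 with a charge of -0.38 e at the reactant end of the path and O6 with a charge of -0.45 e at the transition state.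

Then come the bonds themselves. At the saddle point we find an Si7-O6 bond order of 0.47 and an Si7-C3 bond order of 0.44, along with a C3-O6 bond order of 1.58. How far along the path does that place the structure? Si7-O6 stands at 66% of its change in bond order, and Si7-C3 stands at 54% of its change in bond order. The two forming and breaking bonds have made 60% of their change in bond order on average. The blind forecast that the transition state would be late holds: the saddle point is late.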